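Could you walk me through this step, and tell me where its transition state lies and how high its barrier is?

Gladly, and we will take it slowly, starting with the bonds that have to be made and broken in `COC(=O)C[N+:1]([B-:7](Cl)(Cl)[CH2:3][CH:5]=[CH2:8])=[CH2:4]>>COC(=O)C[N:1]([B:7](Cl)Cl)[CH2:4][CH2:8][CH:5]=[CH2:3]`: C8-C4 forms and C3-B7 breaks.

The step drawn here, read from left to right, is a transfer of the allyl group from boron to the imine carbon within the adduct of an allylborane with an imine, over a ring of six, giving an aminoborane.

Now read the left-hand structure atom by atom. B7 carries two chlorines, the nitrogen N1 and the allyl chain, which is attached through C3. That chain runs from C3 to C5 and on to C8, and C8-C5 is its double bond, with C8 as the methylene end. N1 is doubly bonded to C4, a second methylene end, and it also carries a methylene group that bears the ester group. As drawn, B7 has a formal negative charge and N1 a formal positive one.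

Now the right-hand structure. B7 still holds its two chlorines and N1, and it has lost its carbon neighbour. Neither B7 nor N1 has a formal charge any more. C4 now links N1 to C8, and the chain ends in a double bond between C5 and C3, with C3 as the new methylene end.

The drawing therefore asks for other changes as well. C8-C5 drops to a single bond, C5-C3 rises to a double bond, and N1-C4 drops to a single bond.

Trace the atoms round with your finger: B7, C3, C5, C8, C4, N1 and back to B7. That circuit holds six atoms. At the transition state the reacting atoms form a ring of six, and its shape is a boat: at the saddle point, the six atoms of the ring lie roughly as in the boat form of cyclohexane, not as in its chair form.

Before we walk the path, two conventions. Throughout, the level is B3LYP-D3(BJ)/def2-SVP in the gas phase, the energies are given in electronic energy and a barrier is counted from the minimum at the reactant end of the path, unless something else is named. Also, by bond order is meant the Wiberg bond order in the IAO basis.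

Where does the transition state lie?

The transition state is reached at 51% of the stretch of the path in which the bonds change.

Put your attention on C8-C4 and C3-B7 at that spot.

The point at 51% of the stretch of the path in which the bonds change has an electronic energy at B3LYP-D3(BJ)/def2-SVP in the gas phase of 12.6 kcal/mol above the minimum at the reactant end of the path, with 2.04 Å for C8-C4 (bond order 0.50), 1.89 Å for C3-B7 (0.59).

How high is the barrier, then?

The calculation assigns the step a barrier that comes to 12.6 kcal/mol above the minimum at the reactant end of the path, in electronic energy at B3LYP-D3(BJ)/def2-SVP in the gas phase.

Beside that figure stands a barrier that comes to 16.5 kcal/mol above the minimum at the reactant end of the path, in electronic energy at ωB97M-V/def2-TZVP//B3LYP-D3(BJ)/def2-SVP in the gas phase.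

And how far have C8-C4 and C3-B7 moved in bond order at the transition state?

At the transition state the two forming and breaking bonds stand, on average, at 43% of their change in bond order; under 40% counts as early and over 60% as late, so it is central; the per cent of the stretch measures something else, the place on the way.

The path runs in one stage.

Now walk on along the path, and keep your eyes on C8-C4 and C3-B7.

The point at 97% of the stretch of the path in which the bonds change has an electronic energy at B3LYP-D3(BJ)/def2-SVP in the gas phase of 11.8 kcal/mol below the minimum at the reactant end of the path, with 1.59 Å for C8-C4 (bond order 0.95), 2.59 Å for C3-B7 (0.06).

The path goes on beyond the point at 97% of that stretch: the energy there is still 12.2 kcal/mol above the minimum at the product end of the path.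

The step as a whole has a reaction energy of -24.0 kcal/mol between the minima at the two ends of the path, in electronic energy at B3LYP-D3(BJ)/def2-SVP in the gas phase.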